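In `c1ccc([N+:5](=[CH2:7])[O-:4])cc1.CCOC[C:6]#[CH:8]>>CCOC[C:6]1=[CH:8][CH2:7][N:5](c2ccccc2)[O:4]1`, two new bonds have to be made, C7-C8 and O4-C6. Nothing is drawn as breaking outright. C7-N5 drops to a single bond, and C8-C6, drawn triple in `[CH:8]#[C:6]COCC`, stands double in the product. C7 is joined to N5 and N5 to O4, so the new ring holds five atoms: O4, N5, C7, C8 and C6.

The second reaction takes the same partner, with `[CH2:7]=[N+:5]([O-:4])CC(=O)OC` in place of `[CH2:7]=[N+:5]([O-:4])c1ccccc1`, and makes the same bonds. The one change is the group on N5: phenyl in one member, (methoxycarbonyl)methyl in the other. N5 itself gains no new bond. It stands next to C7 and O4, each of which gains one. What does a change at this position do to the barrier? And does it reach the transition state itself, at C7-C8 and at O4-C6?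

One convention covers the energies: unless something else is named, barriers are counted from the separated molecules and given in electronic energy, in the gas phase, at ωB97M-V/def2-TZVP//B3LYP-D3(BJ)/def2-SVP. In the calculation, going from the phenyl member to the (methoxycarbonyl)methyl member raises the barrier in electronic energy above the separated molecules at ωB97M-V/def2-TZVP//B3LYP-D3(BJ)/def2-SVP in the gas phase by 2.2 kcal/mol, from 8.0 kcal/mol to 10.2 kcal/mol.

The transition state of each member comes next, and in each the reacting atoms form a ring of five atoms. For the bonds at this point, by bond order is meant the Wiberg bond order in the IAO basis, at B3LYP-D3(BJ)/def2-SVP. How long are C7-C8 and O4-C6 there, how far has each bond come, and how evenly do the two change? The two members are about the same in the C7-C8 distance, the O4-C6 distance, the mean share of their change in bond order that the two forming bonds have made and the synchronicity, all at the transition state. As for the place of the saddle point on the path, the transition state is early in both members.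

Where does each step end? The phenyl member ends in `CCOCC1=CCN(c2ccccc2)O1`, the (methoxycarbonyl)methyl member in `CCOCC1=CCN(CC(=O)OC)O1`. For these ends of the path, the reaction energy in electronic energy between the separate, relaxed molecules of the two sides at ωB97M-V/def2-TZVP//B3LYP-D3(BJ)/def2-SVP in the gas phase for the phenyl member, -55.1 kcal/mol, and that for the (methoxycarbonyl)methyl member, -55.1 kcal/mol, are about the same.

The geometry optimisations carry a barrier for each member as well: the barrier in electronic energy above the separated molecules at B3LYP-D3(BJ)/def2-SVP in the gas phase for the phenyl member, 2.9 kcal/mol, and that for the (methoxycarbonyl)methyl member, 3.0 kcal/mol, are about the same.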